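`C[N:1](C)Cc1cccc(Cl)c1.N#C[CH2:6][Br:8]`

Start with the two molecules as drawn. The nitrogen N1 in `C[N:1](C)Cc1cccc(Cl)c1` carries two methyl groups and a benzyl group whose ring bears a chlorine. The carbon C6 in `N#C[CH2:6][Br:8]` carries a cyano group, two hydrogens and the bromine Br8. On the right of the arrow stand `C[N+:1](C)(Cc1cccc(Cl)c1)[CH2:6]C#N` and `[Br-:8]`. N1-C6 is the new bond, C6-Br8 breaks, the nitrogen ends up with four carbon groups and a formal plus charge, and the bromine leaves as the anion. As drawn, from left to right, this step is a Menshutkin reaction (an amine with an alkyl halide).

A chemist planning this reaction asks how high the barrier is. One saddle point can be quoted as several numbers, though, so two more questions come along: which kind of energy is meant, and where does the count start?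

Here is the convention for the opening figure: what follows is electronic energy at ωB97M-V/def2-TZVP on geometries from B3LYP-D3(BJ)/ma-def2-SVP (with p functions on hydrogen) in a conductor-like polarizable continuum model of acetonitrile wherever nothing else is named, with each barrier counted from the separated molecules; the geometries were optimised in that medium too. The calculation gives an 11.5 kcal/mol barrier in electronic energy above the separated molecules at ωB97M-V/def2-TZVP//B3LYP-D3(BJ)/ma-def2-SVP (with p functions on hydrogen) in a conductor-like polarizable continuum model of acetonitrile. With zero-point energy brought in, the step has a 13.0 kcal/mol barrier in electronic energy with zero-point energy above the separated molecules at ωB97M-V/def2-TZVP//B3LYP-D3(BJ)/ma-def2-SVP (with p functions on hydrogen) in a conductor-like polarizable continuum model of acetonitrile. The next kind along carries a 13.0 kcal/mol barrier in enthalpy above the separated molecules at ωB97M-V/def2-TZVP//B3LYP-D3(BJ)/ma-def2-SVP (with p functions on hydrogen) in a conductor-like polarizable continuum model of acetonitrile.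

The quantity that enters a rate is the gap between the saddle point and the start of the count once the thermal and entropy terms at a set temperature are included. The plain version stands at a 25.3 kcal/mol barrier in free energy (harmonic, 1 atm) above the separated molecules at ωB97M-V/def2-TZVP//B3LYP-D3(BJ)/ma-def2-SVP (with p functions on hydrogen) in a conductor-like polarizable continuum model of acetonitrile. A different handling of the low modes brings a 26.4 kcal/mol barrier in free energy (low modes after Grimme, 1 atm) above the separated molecules at ωB97M-V/def2-TZVP//B3LYP-D3(BJ)/ma-def2-SVP (with p functions on hydrogen) in a conductor-like polarizable continuum model of acetonitrile. A change of standard state then brings a 24.5 kcal/mol barrier in free energy (low modes after Grimme, 1 M) above the separated molecules at ωB97M-V/def2-TZVP//B3LYP-D3(BJ)/ma-def2-SVP (with p functions on hydrogen) in a conductor-like polarizable continuum model of acetonitrile. Its harmonic counterpart is a 23.4 kcal/mol barrier in free energy (harmonic, 1 M) above the separated molecules at ωB97M-V/def2-TZVP//B3LYP-D3(BJ)/ma-def2-SVP (with p functions on hydrogen) in a conductor-like polarizable continuum model of acetonitrile.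

All of these start at the separated molecules. The path offers a second place to start. How far apart do the two zeros lie? Counted from the complex of the two partners the barrier in electronic energy at B3LYP-D3(BJ)/ma-def2-SVP (with p functions on hydrogen) in a conductor-like polarizable continuum model of acetonitrile is 5.4 kcal/mol higher than counted from the separated molecules. One caution: in a basis of this size each partner borrows the other's basis functions once the two are close, which lowers the complex and the transition state by a few kcal/mol against the separated molecules (basis-set superposition).

Now for the count from the complex itself. Starting there, the step has a 14.7 kcal/mol barrier in electronic energy above the complex of the two partners at ωB97M-V/def2-TZVP//B3LYP-D3(BJ)/ma-def2-SVP (with p functions on hydrogen) in a conductor-like polarizable continuum model of acetonitrile. In free energy, the same zero carries a 16.2 kcal/mol barrier in free energy (low modes after Grimme, 1 M) above the complex of the two partners at ωB97M-V/def2-TZVP//B3LYP-D3(BJ)/ma-def2-SVP (with p functions on hydrogen) in a conductor-like polarizable continuum model of acetonitrile.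

That leaves the far end of the path, where the salt pair stands. The step shows a reaction energy of -23.9 kcal/mol in electronic energy between the minima at the two ends of the path at B3LYP-D3(BJ)/ma-def2-SVP (with p functions on hydrogen) in a conductor-like polarizable continuum model of acetonitrile. It also shows a reaction energy of -22.7 kcal/mol in electronic energy between the minima at the two ends of the path at ωB97M-V/def2-TZVP//B3LYP-D3(BJ)/ma-def2-SVP (with p functions on hydrogen) in a conductor-like polarizable continuum model of acetonitrile.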